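The forecaster thought at once of the bridge, a lactone spanning a six-membered carbon ring. A sceptic starts from the same place and asks what the drawing really settles. The step reads `CC(C)(C)[C:1]1=[CH:4][C@@H:2]2[CH:3]=[CH:7][C@H:9]1[C:6](=O)[O:5]2>>O=[C:6]=[O:5].CC(C)(C)[c:1]1[cH:9][cH:7][cH:3][cH:2][cH:4]1`. The step drawn here, read from left to right, is a retro-Diels-Alder loss of carbon dioxide from the bicyclic adduct of a 2-pyrone and an alkyne.

The drawing settles the bookkeeping. The bonds that break are C9-C6 and C2-O5. The ring atoms C1, C4, C2, C3, C7 and C9 stay joined and end as the benzene ring of the product, with the tert-butyl group still on C1. C6 leaves with O5 and the carbonyl oxygen as carbon dioxide. What the drawing leaves open is everything that costs energy. Three things have to be known: how high the climb is, how long the two breaking bonds are at the saddle point, and where on the path that saddle point lies. Somebody holding only the structures would have to answer all three by reasoning.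

The forecaster reasoned that the products would be very stable and that the driving force would be large. Against that, the forecaster argued that two sigma bonds would have to stretch at once in a rigid bicyclic frame. It reasoned that a pericyclic array of this kind would call for heating. The forecaster concluded with a single figure for the barrier. The forecaster reasoned that the two bonds should break out of step. It reasoned that stretching C2-O5 should build carboxylate-like character on the leaving fragment and allylic cation character on the carbon side. It expected C9-C6 to be less eased by charge separation. It expected C2-O5 to be somewhat more advanced, and it expected C9-C6 to stand at a greater distance since that bond would start longer. The forecaster concluded that both bonds would stand midway between bonded and separated, and it judged that the transition state would sit centrally along the path.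

How high, then, is the climb? What follows is free energy (harmonic, 1 atm) at ωB97M-V/def2-TZVP on geometries from B3LYP-D3(BJ)/def2-SVP in the gas phase wherever nothing else is named, with each barrier counted from the minimum at the reactant end of the path. The balance of the whole step comes out as a reaction energy in free energy (harmonic, 1 atm) between the minima at the two ends of the path at ωB97M-V/def2-TZVP//B3LYP-D3(BJ)/def2-SVP in the gas phase that comes to -49.4 kcal/mol. That answers where the path ends; the height between its two ends is a separate question. The saddle point lies at a barrier of 17.2 kcal/mol in free energy (harmonic, 1 atm) above the minimum at the reactant end of the path at ωB97M-V/def2-TZVP//B3LYP-D3(BJ)/def2-SVP in the gas phase. The blind forecast of 27.0 kcal/mol for the barrier in free energy (harmonic, 1 atm) above the minimum at the reactant end of the path at ωB97M-V/def2-TZVP//B3LYP-D3(BJ)/def2-SVP in the gas phase came out 9.8 kcal/mol too high.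

Is that stationary point really a saddle point, with one way down on either side? The optimised structure has a single imaginary frequency of 538i cm-1. Of the stretching of the two breaking bonds in the imaginary mode, C2-O5 makes up 58%.

Now the lengths, one bond at a time. For the carbon-carbon bond the calculation sets C9-C6 at 1.55 Å at the reactant end of the path beside C9-C6 at 1.73 Å at the transition state. The forecast of 2.20 Å for C9-C6 came out 0.47 Å too long. For the carbon-oxygen bond the same comparison has C2-O5 at 1.47 Å at the reactant end of the path beside C2-O5 at 1.95 Å at the transition state. The forecast of 2.10 Å for C2-O5 came out 0.15 Å too long, which counts as a hit.

A length alone leaves a question open: how far has the electron count of each bond moved? Bond orders are Wiberg bond orders in the IAO basis and charges are IAO charges, at B3LYP-D3(BJ)/def2-SVP. The two breaking bonds carry a C9-C6 bond order of 0.67 at the transition state and a C2-O5 bond order of 0.44. Around C9 the ring shows a C9-C7 bond order of 1.10 and a C9-C1 bond order of 1.07. Around C2 it shows a C3-C2 bond order of 1.17 and a C2-C4 bond order of 1.18. The two remaining ring bonds show a C7-C3 bond order of 1.72 and a C1-C4 bond order of 1.67. The leaving fragment has an O5-C6 bond order of 1.41.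

How evenly do the two breaking bonds share the work? The calculation finds a synchronicity of 0.68 at the transition state. Along the path the bonds change in one stage, and along the path C2-O5 changes before C9-C6. At the transition state, C2-O5 is further along than C9-C6.

Where on the path does all this place the saddle point? C9-C6 stands at 26% of its change in bond order at the transition state, and C2-O5 stands at 51% of its change in bond order. On average the two breaking bonds stand at 38% of their change in bond order. The blind forecast that the transition state would be central does not hold: the saddle point is early.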